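How close can somebody come to this transition state with nothing but the drawn structures to go on?

Let us take it slowly, beginning with what the forecaster could see, and what not. The forecaster could see the structures, the bonds that change, the level and the medium. It could see no number of the calculation: no length, no energy, no bond order. Here is the step as drawn: `CS(=O)(=O)[C:1]([CH:2]=[CH2:3])=[CH2:7].N#C[C:8](C#N)=[CH2:5]>>CS(=O)(=O)[C:1]1=[CH:2][CH2:3][CH2:5][C:8](C#N)(C#N)[CH2:7]1`. The step drawn here, read from left to right, is a Diels-Alder reaction. Partner A is `[CH2:3]=[CH:2][C:1](=[CH2:7])S(C)(=O)=O`, which bears C1, C2, C3 and C7, and partner B is `[CH2:5]=[C:8](C#N)C#N`, which bears C5 and C8.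

Read the drawing before anything else. Partner A is a chain of four carbons, C7, C1, C2 and C3, with a double bond at each end of it. C3 and C7 are its two methylene ends. C1 carries the methylsulfonyl group, so the two ends differ. In partner B, the methylene end C5 is doubly bonded to C8, and C8 carries two cyano groups. The drawing joins C3 to C5 and C7 to C8. Two bonds form, and the product holds a ring of six carbons. C2-C1 rises to a double bond, while C3-C2, C1-C7 and C5-C8 each drop to a single bond.

Now the reasoning from those structures. The forecaster reasoned that the two cyano groups on C8 would make partner B strongly polarized. It expected C5 to be the electrophilic end. The forecaster argued that the sulfonyl group on C1 would pull density from C7, and it expected C3 to be the better nucleophilic end. The forecaster expected a short C3-C5 at the transition state, and it expected C7-C8 to stay long at the carbon with both cyano groups. It thought the sulfonyl group would make partner A a reluctant donor. The forecaster assumed that bringing two molecules together would add an entropic cost to the free energy. The forecaster reasoned that the barrier should carry both costs. The forecaster concluded that one long bond would mark an early transition state.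

Turn to the calculation, and to the geometry of the saddle point. The optimised structure has a C3-C5 distance of 2.00 Å at the transition state. The forecast of 2.08 Å for C3-C5 turned out 0.08 Å too long, which counts as a hit. The other end of the ring shows a C7-C8 distance of 2.69 Å. The forecast of 2.75 Å for C7-C8 turned out 0.06 Å too long, which counts as a hit. For scale, the product carries a C3-C5 distance of 1.53 Å at the product end of the path and a C7-C8 distance of 1.56 Å.

Next comes the look of the transition state. By bond order is meant the Wiberg bond order in the IAO basis, by charge the IAO charge, at B3LYP-D3(BJ)/def2-SVP. The two new bonds stand at a bond order of 0.50 for C3-C5 at the transition state and a bond order of 0.18 for C7-C8. C3-C5 has made 49% of its change in bond order, and C7-C8 has made 18% of its change in bond order. On average the two forming bonds stand at 34% of their change in bond order. The blind forecast that the transition state would be early holds: this is an early transition state.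

Now the energies. Unless something else is named, an energy here is a free energy (low modes after Grimme, 1 atm) at ωB97M-V/def2-TZVP on geometries from B3LYP-D3(BJ)/def2-SVP in the gas phase and a barrier is counted from the separated molecules. Partner A has the HOMO of partner A at -7.4 eV at B3LYP-D3(BJ)/def2-SVP and the LUMO of partner A at -1.8 eV at B3LYP-D3(BJ)/def2-SVP. Partner B has the HOMO of partner B at -8.6 eV at B3LYP-D3(BJ)/def2-SVP and the LUMO of partner B at -3.0 eV at B3LYP-D3(BJ)/def2-SVP. Between the two partners, the gap from the HOMO of partner B to the LUMO of partner A at B3LYP-D3(BJ)/def2-SVP, 6.8 eV, is larger than the gap from the HOMO of partner A to the LUMO of partner B at B3LYP-D3(BJ)/def2-SVP, 4.4 eV. Then the charge on each partner. Partner A has given up 0.21 e of charge at the transition state, and partner B has taken up 0.21 e of charge at the transition state.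

What does it cost to reach the saddle point? The 16.1 kcal/mol of electronic energy to distort partner A, the 10.9 kcal/mol of electronic energy to distort partner B and the electronic interaction energy of -20.8 kcal/mol between them add up to the barrier of 6.2 kcal/mol in electronic energy above the separated molecules at B3LYP-D3(BJ)/def2-SVP in the gas phase. The step as a whole comes to a reaction energy of -31.6 kcal/mol in free energy (low modes after Grimme, 1 atm) between the separate, relaxed molecules of the two sides at ωB97M-V/def2-TZVP//B3LYP-D3(BJ)/def2-SVP in the gas phase.

That leaves the height of the barrier in free energy. With the saddle point and the minima on both sides kept as optimised at B3LYP-D3(BJ)/def2-SVP, the barrier in free energy (low modes after Grimme, 1 atm) above the separated molecules in the gas phase comes to 21.1 kcal/mol at B3LYP-D3(BJ)/def2-SVP, 19.0 kcal/mol at PBE0-D3(BJ)/def2-SVP, 26.2 kcal/mol at ωB97X-D/6-311+G(d,p), 25.1 kcal/mol at ωB97X-D/def2-SVP and 28.4 kcal/mol at ωB97M-V/def2-TZVP. The blind forecast of 24.0 kcal/mol for the barrier in free energy (low modes after Grimme, 1 atm) above the separated molecules at ωB97M-V/def2-TZVP//B3LYP-D3(BJ)/def2-SVP in the gas phase turned out 4.4 kcal/mol too low.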